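At the reactant end of the path, `O=c1oc(-c2cccc([N+](=O)[O-])c2)nn1C1CC1` carries an intact five-membered ring with three heteroatoms, and a benzene ring bearing a nitro group stands on one of its carbons. The nitro group is meta to the heterocycle, and a cyclopropyl group stands on one ring nitrogen. The labelled form `O=[N+]([O-])c1cccc(-[c:2]2[o:7][c:5](=O)[n:8](C3CC3)[n:6]2)c1` gives the connections: C2 bears the benzene ring and is bonded to O7 and N6; C5 carries the carbonyl oxygen and is bonded to O7 and N8; N8 carries the cyclopropyl group and is bonded to N6. The step as drawn is `O=[N+]([O-])c1cccc(-[c:2]2[o:7][c:5](=O)[n:8](C3CC3)[n:6]2)c1>>O=[C:5]=[O:7].O=[N+]([O-])c1cccc([C:2]#[N+:6][N-:8]C2CC2)c1`. As drawn, from left to right, this step is a loss of carbon dioxide from a 1,3,4-oxadiazol-2(3H)-one to a nitrile imine. Comparing the two sides, O7 leaves C2 and N8 leaves C5, so two bonds of the ring break, C2-O7 and N8-C5. C5 and O7 stay joined, and C5-O7 rises to a double bond in `O=[C:5]=[O:7]`, where C5 holds the former carbonyl oxygen as well. The other product, `O=[N+]([O-])c1cccc([C:2]#[N+:6][N-:8]C2CC2)c1`, keeps the chain C2, N6, N8, with the benzene ring on C2 and the cyclopropyl group on N8. There C2-N6 is drawn as a triple bond, N6 bears a positive formal charge and N8 a negative one. The nitro group, the benzene ring and the cyclopropyl group are drawn alike on both sides.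

The path between these two ends can now be followed. The level is B3LYP-D3(BJ)/def2-SVP in the gas phase, the energies are given in electronic energy and a barrier is counted from the minimum at the reactant end of the path, unless something else is named. Bond orders are Wiberg bond orders in the IAO basis. The path has a single stage. Do C2-O7 and N8-C5 change together, or one after the other? Along the path C2-O7 changes before N8-C5. C2-O7 is half changed at 28% of the stretch of the path in which the bonds change, and N8-C5 is half changed at 54% of that stretch. Where does the transition state lie? The transition state is reached at 54% of that stretch. The atoms to look at there are C2, O7, N8 and C5. 54% of the way along the stretch of the path in which the bonds change, the electronic energy at B3LYP-D3(BJ)/def2-SVP in the gas phase lies 56.2 kcal/mol above the minimum at the reactant end of the path; C2-O7 measures 2.44 Å (bond order 0.13), N8-C5 measures 1.69 Å (0.58). The climb to the transition state amounts to a barrier of 56.2 kcal/mol in electronic energy above the minimum at the reactant end of the path at B3LYP-D3(BJ)/def2-SVP in the gas phase. A second evaluation yields a barrier of 63.2 kcal/mol in electronic energy above the minimum at the reactant end of the path at ωB97M-V/def2-TZVP//B3LYP-D3(BJ)/def2-SVP in the gas phase. Which of the two ring bonds is further along at this point? At the transition state, C2-O7 is further along than N8-C5. How far have the bond changes come there? Judged by how far the bond changes have come at the transition state, 69% on average (under 40% early, over 60% late), the transition state is late; the per cent of the stretch says where it lies on the way, which is another measure. The bond to look at next is N8-C5. 100% of the way along the stretch of the path in which the bonds change, the electronic energy at B3LYP-D3(BJ)/def2-SVP in the gas phase lies 48.5 kcal/mol above the minimum at the reactant end of the path; C2-O7 measures 2.91 Å (bond order 0.01), N8-C5 measures 2.25 Å (0.12). The path goes on beyond the point at 100% of that stretch: the energy there is still 7.3 kcal/mol above the minimum at the product end of the path. The calculation finds a 41.2 kcal/mol reaction energy in electronic energy between the minima at the two ends of the path at B3LYP-D3(BJ)/def2-SVP in the gas phase.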